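What can be read off the drawing before any number is asked for? The reactant `CC(C#N)[C:4](=O)[N:1](O)[CH3:7]` carries, on the nitrogen N1, three things: a hydroxy group, the methyl carbon C7 with its hydrogen H7, and the carbonyl carbon C4. C4 in turn bears its oxygen and a carbon that holds a methyl and a cyano group. The products are `CC(C#N)[CH:4]=O` and `[CH2:7]=[N:1]O`. To get there, C4-H7 forms, C7-H7 breaks and N1-C4 breaks, while C7-N1 rises to a double bond. The reacting atoms C4, N1, C7 and H7 close a ring of four atoms at the transition state.

What would one expect from this alone? The forecaster reasoned that a hydrogen moving across so small a ring would overlap poorly while two single bonds reorganise at once. It thought that the nitrogen lone pair shared with the carbonyl group would have to be withdrawn, which should add to the cost. The hydroxy group on N1 was expected to help the emerging oxime, so the forecaster guessed a high barrier, though one somewhat below that of an unassisted shift of this kind. On the sequence, the forecaster argued that C4 should accept the hydrogen readily and that C7-H7 would stretch before the stiffer N1-C4 gives way. The forecaster pictured the hydrogen shared between the two carbons at a transition state roughly midway along the path. It expected a single passage with no intermediate.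

Each of these points needs its own answer, and two conventions have to be fixed beforehand. For the energies, barriers are counted from the minimum at the reactant end of the path; unless something else is named they are given in electronic energy, in the gas phase, at B3LYP-D3(BJ)/def2-SVP. For the bonds, bond orders are Wiberg bond orders in the IAO basis.

Where do the four atoms stand at the start of the stretch, and what is the energy there? In the calculation, at 1% of the stretch of the path in which the bonds change the electronic energy at B3LYP-D3(BJ)/def2-SVP in the gas phase is 17.7 kcal/mol above the minimum at the reactant end of the path, with C4-H7 at 2.44 Å (bond order 0.00), C7-H7 at 1.10 Å (0.96), N1-C4 at 1.41 Å (1.06).

Where on this stretch does the summit lie? According to the computed path, the transition state comes at 71% of the stretch of the path in which the bonds change. On that position, the blind forecast that the transition state would be central does not hold: judged by how far the bond changes have come, the transition state is late.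

What does the ring look like just beyond the summit, with H7 between its two carbons and N1-C4 stretched? There, at 74% of the stretch of the path in which the bonds change the electronic energy at B3LYP-D3(BJ)/def2-SVP in the gas phase is 86.5 kcal/mol above the minimum at the reactant end of the path, with C4-H7 at 1.22 Å (bond order 0.63), C7-H7 at 1.62 Å (0.19), N1-C4 at 1.79 Å (0.48).

Which of the two breaking bonds gives way ahead of the other? The blind forecast that C7-H7 would change before N1-C4 along the path does not hold: along the path N1-C4 and C7-H7 change together. And is there any pause on the way? Regarding the shape of the path, the forecast that the path would run in one stage holds: the path has a single stage.

How high is the summit itself? The path tops out with an 87.9 kcal/mol barrier in electronic energy above the minimum at the reactant end of the path at B3LYP-D3(BJ)/def2-SVP in the gas phase. Does a second method on the same geometry tell a different height? It yields an 86.2 kcal/mol barrier in electronic energy above the minimum at the reactant end of the path at ωB97M-V/def2-TZVP//B3LYP-D3(BJ)/def2-SVP in the gas phase. Concerning the height, the blind forecast of 61.0 kcal/mol for the barrier in electronic energy above the minimum at the reactant end of the path at B3LYP-D3(BJ)/def2-SVP in the gas phase was 26.9 kcal/mol too low.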